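The isopropyl member: `CC(C)[C:7]#[N+:10][C-:6](C)[CH:1]=[C:9](C)[CH3:3]>>CC(C)/[CH:7]=[N:10]/[C:6](C)=[CH:1]\[C:9](C)=[CH2:3]`

The 4-bromophenyl member: `C[C:9]([CH3:3])=[CH:1][C-:6](C)[N+:10]#[C:7]c1ccc(Br)cc1>>C[C:9](=[CH2:3])/[CH:1]=[C:6](C)\[N:10]=[CH:7]\c1ccc(Br)cc1`

The pair shown is made of two reactions of a single class: each time, from left to right as drawn, a [1,6] shift of hydrogen from a methyl group, cis to the dipole on the far carbon of the vinyl group, to the nitrile carbon of a C-vinyl nitrile ylide, giving a 2-azatriene.

Same in both members: a single molecule on each side, a nitrile ylide on the left and an azatriene on the right, with the labelled chain C7, N10, C6, C1, C9, C3 running through each. On the left-hand side N10 carries the formal positive charge and C6 the formal negative charge. C6 bears a methyl group, C9 bears a methyl group as well, and C3 is the carbon of a second methyl group on C9, holding H3. The right-hand side has no formal charges.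

Bonds, for both members at once: H3-C7 forms and H3-C3 is lost, leaving C3 as a methylene end. C3-C9 rises to a double bond, C1-C6 rises to a double bond, and C9-C1 drops to a single bond. The carbon-nitrogen triple bond of the left-hand side is a double bond on the right-hand side.

The one group that differs stands on C7. In the isopropyl member it is an isopropyl group, joined through its central carbon; in the 4-bromophenyl member it is a 4-bromophenyl group, joined through the ring carbon opposite the bromine. On both sides of each reaction the group is directly on C7, an atom whose bonds change: on the left C7 holds the group and the triple bond, and on the right the group, the former H3 and the double bond.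

One definition serves both members: right-hand side less left-hand side, taken between the reactant and the product, each at its lowest located minimum; lower means more negative or less positive, and a lower member is named only where the two differ by more than 1.0 kcal/mol; the structures of reactants and products were optimised once, at B3LYP-D3(BJ)/def2-SVP, and both levels use them; the reaction energies compared are electronic ones, for the gas phase.

At M06-2X/def2-TZVP, -25.2 kcal/mol is computed as the reaction energy of the isopropyl member, -27.1 kcal/mol as that of the 4-bromophenyl member; the 4-bromophenyl member's reaction energy is the lower of the two, by 1.9 kcal/mol.

The reaction energies at ωB97M-V/def2-TZVP are -26.0 kcal/mol (the isopropyl member) and -27.0 kcal/mol (the 4-bromophenyl member), 1.0 kcal/mol from each other: no lower member is named.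

The 4-bromophenyl member's reaction energy less the isopropyl member's equals the energy of an exchange on paper, in which the 4-bromophenyl member's reaction runs forwards and the isopropyl member's backwards.

On going from M06-2X/def2-TZVP to ωB97M-V/def2-TZVP the reaction energy of the isopropyl member shifts by -0.8 kcal/mol, the one of the 4-bromophenyl member by +0.1 kcal/mol; with its sign, the difference is -1.9 kcal/mol before and -1.0 kcal/mol after the change, 0.9 kcal/mol apart.

For 123 counted pairs from 113 reactions of the class, a reaction energy shifts by 1.0 kcal/mol in the median, a difference by 0.4 kcal/mol (sizes only); eight in ten differences change by 0.6 kcal/mol at most; ranking is possible at M06-2X/def2-TZVP for 85 pairs: at ωB97M-V/def2-TZVP the ranking comes out the same in 70, opposite in none, too close to call in 15; the pairs counted for the class include this pair.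

In the case of one more pair from this class, the difference at M06-2X/def2-TZVP is kept as the estimate at ωB97M-V/def2-TZVP, with 0.6 kcal/mol either way covering eight cases out of ten; the ranking is kept in 70 of 85 ranked pairs; a difference changes by 0.4 kcal/mol in the median, a reaction energy on its own shifts by 1.0 kcal/mol: at least twice as much; the counts compare one setting with the other and give no verdict on either level.

For this pair the rule is off by 0.9 kcal/mol, a miss outside the 0.6 kcal/mol that covers eight pairs in ten; at M06-2X/def2-TZVP the lower reaction energy belongs to the 4-bromophenyl member; at ωB97M-V/def2-TZVP the call is too close.

How often such an estimate holds was counted on some computed cases of the class; for further cases it may hold less often.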